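Start with the groups that sit on the reacting atoms in `C1CC1[C:3]#[N+:4][O-:7].CO/[CH:9]=[CH:6]/C#N>>CO[C@H:9]1[O:7][N:4]=[C:3](C2CC2)[C@@H:6]1C#N`. What does the left-hand partner carry? A cyclopropane ring stands on C3, and C3 is joined by a triple bond to N4; N4 bears a formal plus charge and O7, bound to it, a formal minus charge, so you are looking at a nitrile oxide. And the other partner? Its double bond joins C9 and C6. C9 carries a methoxy group and one hydrogen, C6 carries a cyano group and one hydrogen, and the two groups stand on opposite sides of the double bond as drawn.

Now turn to the product, `CO[C@H:9]1[O:7][N:4]=[C:3](C2CC2)[C@@H:6]1C#N`. What do you find there? A ring of five atoms, running from C3 to N4, O7, C9, C6 and back to C3. Count them by element: three carbons, one nitrogen, one oxygen. Each group has stayed on its own carbon: the cyclopropane ring on C3, the methoxy group on C9, the cyano group on C6. You can therefore read the orientation straight from the drawing: O7 is bound to the carbon with the methoxy group, and C3 to the carbon with the cyano group.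

Which bonds have to change? Two bonds form, C3-C6 and O7-C9. C6-C9 drops to a single bond, and C3-N4 drops to a double bond. The formal charges on N4 and O7 are gone in the product, and C9 and C6 each carry a drawn configuration there. The cyclopropane ring and the cyano group keep all their bonds as drawn. So how high is the pass between the two partners and this ring?

Energies are electronic, at B3LYP-D3(BJ)/def2-SVP; the barrier is counted from the complex of the two partners; each number in a solvent rests on single points at the gas-phase geometries and is set against the gas phase; 0.5 kcal/mol or less counts as about the same. The calculation finds a barrier of 16.9 kcal/mol in the gas phase for this step. Acetonitrile lowers the barrier by 2.0 kcal/mol in the conductor-like model and lowers it by 1.8 kcal/mol in SMD. Toluene lowers the barrier by 1.0 kcal/mol in the conductor-like model and lowers it by 0.2 kcal/mol in SMD: the second counts as about the same as in the gas phase. Acetonitrile leaves the barrier 1.0 kcal/mol below where toluene leaves it, both in the conductor-like model. The reacting atoms at this saddle point form a ring of five atoms: C3, N4, O7, C9 and C6. By charge is meant the IAO charge. The labelled atoms are C3, N4 and O7 of the nitrile oxide and C6 and C9 of the double bond, and at them C3-C6 and O7-C9 form, C6-C9 drops to a single bond and C3-N4 drops to a double bond. At the transition state the labelled atoms bear 0.11 e less charge, signs aside, than at the reactant end of the path. Of every 100 steps computed alike whose labelled atoms bear over 0.10 e less charge, signs aside, at the transition state, acetonitrile in the conductor-like model lowers the barrier in 31, leaves it about the same in 37 and raises it in 32: this step is one of the 31 with the lower barrier; in SMD acetonitrile lowers this step's barrier.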